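Start with the drawing, everyone: `Clc1ccc(CC[S@H+:7][SiH2-:6])cc1>>Clc1ccc(CC[S:7][SiH3:6])cc1`. Look at what sits on the reacting atoms. On the left, S7 holds three partners: Si6, the hydrogen H7, and a two-carbon chain that runs to a benzene ring with chlorine in the para position. Si6 carries two hydrogens of its own and is bonded to S7. The formal charges are plus on S7 and minus on Si6, and on the right both are gone.

As drawn, from left to right, this step is a shift of a hydrogen from sulfur to silicon in the Lewis adduct of a silylene with a single thiol molecule, the second half of the insertion into the S-H bond, computed in the gas phase.

What must change? Si6-H7 forms and S7-H7 breaks, in the same step. H7 has to travel between two atoms that are bonded to each other, and the chain and the ring stand next to S7 throughout. So you have some open questions. How long are the two bonds at the saddle point? Which has come further? Where does the saddle point lie between the two ends? How high is it?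

Take lengths to begin with. The reactant has S7-H7 at 1.35 Å at the reactant end of the path. The saddle point shows Si6-H7 at 1.64 Å and S7-H7 at 1.66 Å at the transition state. The optimised product has Si6-H7 at 1.49 Å at the product end of the path.

Now a word on the yardstick: the charges are IAO charges and the bond orders are of Wiberg's kind, in the IAO basis, at B3LYP-D3(BJ)/def2-SVP. How far has each bond come? Si6-H7 has made 60% of its change in bond order at the transition state, and S7-H7 has made 60% of its change in bond order. Which one is in front, then? At the transition state, S7-H7 and Si6-H7 are about equally far along. The saddle point has an Si6-H7 bond order of 0.56 at the transition state and an S7-H7 bond order of 0.41. What about the bond that H7 crosses? The drawing gives Si6-S7 as a single line on both sides, and the calculation finds an Si6-S7 bond order of 0.77.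

Where does that place the saddle point? The transition state is late, and the path has a single stage.

What happens to the drawn charges on the way there? Compare each atom at both points. The reactant has Si6 with a charge of -0.05 e at the reactant end of the path, and the saddle point has Si6 with a charge of 0.20 e at the transition state. For sulfur, the reactant has S7 with a charge of 0.21 e at the reactant end of the path, and the saddle point has S7 with a charge of -0.05 e at the transition state.

Now the height of the climb. Unless the sentence names something else, read every energy as free energy (low modes after Grimme, 1 M) at ωB97M-V/def2-TZVP on geometries from B3LYP-D3(BJ)/def2-SVP in the gas phase and every barrier as measured from the minimum at the reactant end of the path. Level after level on the same structures (the saddle point and the minima on both sides, from B3LYP-D3(BJ)/def2-SVP), the barrier in free energy (low modes after Grimme, 1 M) above the minimum at the reactant end of the path in the gas phase reads 11.1 kcal/mol at B3LYP-D3(BJ)/def2-SVP, 12.6 kcal/mol at B3LYP-D3(BJ)/def2-TZVP, 10.6 kcal/mol at PBE0-D3(BJ)/def2-SVP, 14.2 kcal/mol at ωB97X-D/def2-TZVP and 15.6 kcal/mol at ωB97M-V/def2-TZVP.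

And where does the step end? The calculation gives a -46.1 kcal/mol reaction energy between the minima at the two ends of the path, in free energy (low modes after Grimme, 1 M) at ωB97M-V/def2-TZVP//B3LYP-D3(BJ)/def2-SVP in the gas phase.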